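`FC(F)[C:2]#[N+:5][S-:6].C/[CH:7]=[N:8]/c1ccc(F)cc1`

Two bonds have to be made in this step, C2-C7 and S6-N8, and no bond has to be broken. The reaction as drawn runs `FC(F)[C:2]#[N+:5][S-:6].C/[CH:7]=[N:8]/c1ccc(F)cc1>>C[C@@H:7]1[C:2](C(F)F)=[N:5][S:6][N:8]1c1ccc(F)cc1`.

The first partner is a chain of three atoms, C2, N5 and S6. C2 carries the difluoromethyl group and is joined to N5 by a triple bond; N5 bears the positive formal charge and S6 the negative one. The second partner has a double bond between C7 and N8. C7 carries a methyl group and a hydrogen, and N8 carries the fluorophenyl ring. The two ends of the chain each meet one end of that double bond, C2 at C7 and S6 at N8, so a ring closes. The product holds a five-membered ring. In it C7-N8 drops to a single bond, C2-N5 is drawn as a double bond, and both formal charges are gone. The difluoromethyl group stays on C2, and the fluorophenyl ring stays on N8.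

As drawn, from left to right, this step is a 1,3-dipolar cycloaddition of a nitrile sulfide to an imine. This way round is computed here as a rival to the other one; whether partners of these two kinds take it in an experiment is not said here.

Two conventions come in here. Barriers are counted from the complex of the two partners; unless something else is named they are given in electronic energy, in the gas phase, at B3LYP-D3(BJ)/def2-SVP. By bond order is meant the Wiberg bond order in the IAO basis, by charge the IAO charge. The atoms to look at are C2 and C7, then S6 and N8. 25% into the stretch of the path in which the bonds change, the electronic energy at B3LYP-D3(BJ)/def2-SVP in the gas phase stands at 12.8 kcal/mol above the complex of the two partners; C2-C7 is 2.09 Å long (bond order 0.34), S6-N8 is 2.82 Å long (0.19).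

Where does the transition state lie? The transition state lies at 26% of the stretch of the path in which the bonds change.

How far have the changing bonds come there? Judged by how far the bond changes have come at the transition state, 30% on average (under 40% early, over 60% late), the transition state is early; the per cent of the stretch says where it lies on the way, which is another measure.

How high is that transition state? The calculation gives a barrier of 12.8 kcal/mol in electronic energy above the complex of the two partners at B3LYP-D3(BJ)/def2-SVP in the gas phase. Right beside it stands a barrier of 18.3 kcal/mol in electronic energy above the complex of the two partners at ωB97M-V/def2-TZVP//B3LYP-D3(BJ)/def2-SVP in the gas phase.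

Do C2-C7 and S6-N8 change together or one after the other? Along the path C2-C7 changes before S6-N8.

Which of the two new bonds has come further at the transition state? C2-C7 is further along than S6-N8 at the transition state.

At what points of the stretch does each bond reach the midpoint of its change? C2-C7 reaches half of its change at 31% of the stretch of the path in which the bonds change, and S6-N8 reaches half of its change at 54% of that stretch. The path has a single stage.

The bond to watch now is S6-N8. 74% into the stretch of the path in which the bonds change, the electronic energy at B3LYP-D3(BJ)/def2-SVP in the gas phase stands at 7.5 kcal/mol below the complex of the two partners; C2-C7 is 1.55 Å long (bond order 0.93), S6-N8 is 2.34 Å long (0.62). The point at 74% of that stretch is not the path's end: its energy stands 17.9 kcal/mol above the minimum at the product end of the path. The calculation finds a reaction energy in electronic energy between the minima at the two ends of the path at B3LYP-D3(BJ)/def2-SVP in the gas phase that comes to -25.4 kcal/mol. B3LYP-D3(BJ)/def2-SVP puts this step's reaction energy too high: on the same geometries ωB97M-V/def2-TZVP gives -37.1 kcal/mol.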